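The cyclopropyl member: `CC(=O)/[CH:4]=[N+:9](/C)[O-:3].C1CC1[C:5]#[CH:7]>>CC(=O)[C@@H:4]1[N:9](C)[O:3][C:5](C2CC2)=[CH:7]1`. The chloro member: `CC(=O)/[CH:4]=[N+:9](/C)[O-:3].Cl[C:5]#[CH:7]>>CC(=O)[C@H:4]1[N:9](C)[O:3][C:5](Cl)=[CH:7]1`.

Taken from left to right as drawn, each of the two reactions is a 1,3-dipolar cycloaddition of a nitrone to an alkyne.

Same in both: the nitrone on the left-hand side is the identical molecule in the two reactions. C4 carries the acetyl group and one hydrogen and is double-bonded to N9; N9 carries a methyl group and O3, with a formal plus charge on N9 and a formal minus charge on O3. Its partner on the left is a terminal alkyne, with a triple bond C5-C7 and a hydrogen on C7. The right-hand side of each reaction is one molecule with a five-membered ring of C4, N9, O3, C5 and C7, and the formal charges are gone. Two bonds are new on the right: C4-C7 forms and O3-C5 forms. C4-N9 drops to a single bond. C7-C5 drops from a triple to a double bond. The one group that changes is the substituent on C5: the cyclopropyl member has a cyclopropyl ring there, joined through one of its carbons, and the chloro member has a chlorine atom. On both sides that group is bonded directly to C5, one of the atoms whose bonds change, in the alkyne on the left and in the ring on the right.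

Neither the kind of energy nor the medium changes: each number is an electronic reaction energy in the gas phase; structures are not part of the comparison: reactants and products are those optimised at B3LYP-D3(BJ)/def2-SVP for both levels; a difference of 1.0 kcal/mol or less is too close to call; above that, the lower reaction energy is the more negative or less positive one; either member's reaction energy is a difference between the separate, relaxed molecules of the two sides: right-hand side less left-hand side.

The cyclopropyl member's reaction energy at M06-2X/def2-TZVP amounts to -48.3 kcal/mol, the chloro member's to -51.7 kcal/mol: a difference of 3.4 kcal/mol, and the chloro member lies lower.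

Taken at ωB97M-V/def2-TZVP, the reaction energy is -51.5 kcal/mol in the cyclopropyl member's case and -55.1 kcal/mol in the chloro member's; the two differ by 3.6 kcal/mol, with the chloro member the lower.

Subtracting the cyclopropyl member's reaction energy from the chloro member's gives the energy of a formal exchange: the chloro member's reaction forwards, the cyclopropyl member's backwards.

On going from M06-2X/def2-TZVP to ωB97M-V/def2-TZVP the reaction energy of the cyclopropyl member shifts by -3.2 kcal/mol, the one of the chloro member by -3.4 kcal/mol; with its sign, the difference is -3.4 kcal/mol before and -3.6 kcal/mol after the change, 0.2 kcal/mol apart.

From 451 reactions of this class 474 pairs were formed and counted: a reaction energy shifts by 2.8 kcal/mol in the median, a difference by 0.3 kcal/mol (sizes only); eight in ten differences change by 0.6 kcal/mol at most; of 319 pairs with a lower member at M06-2X/def2-TZVP, that member is still the lower at ωB97M-V/def2-TZVP in 298, the other one in none, and the call is too close in 21; the pairs counted for the class include this pair.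

Looking ahead to the next pair of this class, take the difference at ωB97M-V/def2-TZVP to be its value at M06-2X/def2-TZVP: within 0.6 kcal/mol of that value eight times out of ten; the ranking is kept in 298 of 319 ranked pairs; a difference changes by 0.3 kcal/mol in the median, a reaction energy on its own shifts by 2.8 kcal/mol: at least twice as much; what is measured is the change of level, not the error of either level.

This pair: a change of 0.2 kcal/mol in the difference, within the 0.6 kcal/mol that covers eight pairs in ten; at M06-2X/def2-TZVP as at ωB97M-V/def2-TZVP, the lower reaction energy belongs to the chloro member.

How often such an estimate holds was counted on some computed cases of the class; for further cases it may hold less often.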